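What sits on the reacting atoms? The step as drawn is `FC(F)(F)[C:4]([O:5][C@@H:9](C1CCCC1)[CH:6]=[CH2:8])=[NH:7]>>FC(F)(F)[C:4](=[O:5])[NH:7][CH2:8]/[CH:6]=[CH:9]\C1CCCC1`. C4 carries a trifluoromethyl group, a double bond to N7 and a single bond to O5. C9 carries O5, a cyclopentyl ring and the alkene carbon C6, and C6 is double-bonded to the methylene end C8.

As drawn, from left to right, this step is a [3,3]-sigmatropic rearrangement of an allylic imidate to an amide (the Overman type).

Which bonds have to change? N7-C8 forms and O5-C9 breaks. C4-O5 rises to a double bond, and so does C9-C6. N7-C4 drops to a single bond, and so does C6-C8. At the transition state the reacting atoms form a ring of six atoms, in a chair shape.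

What would one expect with no energy yet known? The forecaster reasoned that trading the carbon-nitrogen double bond for a carbonyl would be strongly favourable. It thought the trifluoromethyl group would not change that balance much. It thought the cis alkene of the product would cost something against the trans alternative. The forecaster concluded that the reaction should be clearly downhill. For the barrier, the forecaster reasoned that the trifluoromethyl group would weaken O5-C9 and ease the breaking of that bond. It expected the cis alkene to demand a pseudo-axial cyclopentyl ring in the chair, at an added cost.

How can such a height be stated at all? A convention has to come first: here the level is ωB97M-V/def2-TZVP//B3LYP-D3(BJ)/def2-SVP in the gas phase, energies are told in electronic energy and a barrier is measured from the reactant at its lowest located minimum, save where something else is named. What then is the height of the saddle point? The calculation gives a 36.7 kcal/mol barrier above the reactant at its lowest located minimum, in electronic energy at ωB97M-V/def2-TZVP//B3LYP-D3(BJ)/def2-SVP in the gas phase. For the climb itself, the blind forecast of 30.0 kcal/mol for the barrier in electronic energy above the reactant at its lowest located minimum at ωB97M-V/def2-TZVP//B3LYP-D3(BJ)/def2-SVP in the gas phase came out 6.7 kcal/mol too low.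

Is that one number the whole answer? The same saddle point has to be asked about in each kind of energy. Zero-point energy comes first, and with it the calculation arrives at a 35.8 kcal/mol barrier above the reactant at its lowest located minimum, in electronic energy with zero-point energy at ωB97M-V/def2-TZVP//B3LYP-D3(BJ)/def2-SVP in the gas phase. Enthalpy brings a 35.2 kcal/mol barrier above the reactant at its lowest located minimum, in enthalpy at ωB97M-V/def2-TZVP//B3LYP-D3(BJ)/def2-SVP in the gas phase.

What about free energy? The free energy of activation is the Gibbs free energy of the transition state minus that of the reactant, the quantity on which a rate depends. The harmonic treatment yields a 38.0 kcal/mol barrier above the reactant at its lowest located minimum, in free energy (harmonic, 1 atm) at ωB97M-V/def2-TZVP//B3LYP-D3(BJ)/def2-SVP in the gas phase. Do the low modes matter? Handled after Grimme, they leave a 37.0 kcal/mol barrier above the reactant at its lowest located minimum, in free energy (low modes after Grimme, 1 atm) at ωB97M-V/def2-TZVP//B3LYP-D3(BJ)/def2-SVP in the gas phase. Does the standard state matter? In the harmonic treatment the figure is a 38.0 kcal/mol barrier above the reactant at its lowest located minimum, in free energy (harmonic, 1 M) at ωB97M-V/def2-TZVP//B3LYP-D3(BJ)/def2-SVP in the gas phase. With the low modes after Grimme, the figure is a 37.0 kcal/mol barrier above the reactant at its lowest located minimum, in free energy (low modes after Grimme, 1 M) at ωB97M-V/def2-TZVP//B3LYP-D3(BJ)/def2-SVP in the gas phase.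

Where does the step lead? The path ends on a reaction energy of -17.0 kcal/mol between the minima at the two ends of the path, in electronic energy at ωB97M-V/def2-TZVP//B3LYP-D3(BJ)/def2-SVP in the gas phase. The geometry calculation has a reaction energy of -19.9 kcal/mol between the minima at the two ends of the path, in electronic energy at B3LYP-D3(BJ)/def2-SVP in the gas phase. The separate species show a reaction energy of -16.1 kcal/mol between the reactant and the product, each at its lowest located minimum, in electronic energy at ωB97M-V/def2-TZVP//B3LYP-D3(BJ)/def2-SVP in the gas phase. The blind forecast of -19.0 kcal/mol for the reaction energy in electronic energy between the reactant and the product, each at its lowest located minimum at ωB97M-V/def2-TZVP//B3LYP-D3(BJ)/def2-SVP in the gas phase came out 2.9 kcal/mol too low.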